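Student: One O-vinyl amidoxime, two ways to close a ring at nitrogen; how do the two saddle points differ, and how high does each stand?

Begin with the drawn reactant, `C/[C:5](N)=[N:8]\O[CH:4]=[CH2:9]`. C5 carries a methyl group and an amino group and is doubly bonded to N8. N8 is bonded to an oxygen, and that oxygen is bonded to C4. C4 is doubly bonded to the terminal methylene carbon C9. The same molecule with the labels of the other channel is `C/[C:5](=[N:8]\O[CH:4]=[CH2:9])[NH2:7]`: N7 is the amino nitrogen on C5, and H7 is one of its hydrogens.

Both channels share one event: C4-N8 forms, which puts N8, the oxygen and C4 into a ring of three atoms in each product. In both, C4-C9 drops to a single bond and C5-N8 drops to a single bond. The fork lies at C9. In channel 1, C5-C9 forms, and the product `C[C:5]1(N)[N:8]2O[CH:4]2[CH2:9]1` has a four-membered ring fused to the three-membered one. In channel 2, N7-H7 breaks and C9-H7 forms, C5-N7 rises to a double bond, and the product `[H]/[N:7]=[C:5](\C)[N:8]1O[CH:4]1[CH3:9]` has a methyl group on the ring carbon. At the transition state the reacting atoms form a ring of four atoms in channel 1 and a ring of six atoms in channel 2.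

The forecaster reasoned that the small ring closed at N8 would burden both channels alike. It reasoned that in channel 1 the two double bonds would have to add to each other over four centres with poor overlap, and that the fused bicyclic product would be very unfavourable. The forecaster thought that the six-centre arrangement of channel 2 would be relaxed enough to hand the hydrogen over to C9, and that its monocyclic product would be the less burdened one. The forecaster expected that channel 2 would have the lower barrier.

A word on conventions: energies are given in electronic energy at B3LYP-D3/TZVP in the gas phase, unless something else is named, and a barrier is counted from the reactant as the data set optimised it on its own. The energies are the RGD1 data set's own, at B3LYP-D3/TZVP; the set assigned each saddle point to its reaction with a trained classifier and reports no path followed from any of them at a DFT level; bond orders and charges are ours, at B3LYP-D3(BJ)/def2-SVP on the data set's geometries. On which barrier lies below the other, the blind forecast that channel 2 would have the lower barrier holds: the barrier in electronic energy at B3LYP-D3/TZVP in the gas phase (above the reactant as the data set optimised it on its own) on channel 1, 77.9 kcal/mol, is higher than that on channel 2, 60.3 kcal/mol. For the size of the difference, the blind forecast of 15.0 kcal/mol for the gap by which channel 2 would lie below the other, both barriers taken in electronic energy at B3LYP-D3/TZVP in the gas phase (above the reactant as the data set optimised it on its own), came out 2.6 kcal/mol too small. Between the two, channel 2 has the lower barrier of the two channels told here, and the barrier in electronic energy at B3LYP-D3/TZVP in the gas phase (above the reactant as the data set optimised it on its own) of channel 2 lies 17.6 kcal/mol below that of channel 1. The two product sides differ as well: the reaction energy in electronic energy at B3LYP-D3/TZVP in the gas phase (between the molecules of the two sides, each as the data set optimised it on its own) on channel 1, 26.1 kcal/mol, is higher than that on channel 2, 13.8 kcal/mol.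

Now to the saddle points themselves. Here by bond order is meant the Wiberg bond order in the IAO basis, at B3LYP-D3(BJ)/def2-SVP on the data set's geometries. In the four-atom ring, C5-C9 has made 31% of its change in bond order at the transition state of channel 1, and C4-N8 has made 46% of its change in bond order. Over both of these bonds, on average the two forming bonds stand at 38% of their change in bond order, and the transition state of channel 1 is early.

In the six-atom ring, C4-N8 has made 74% of its change in bond order at the transition state of channel 2. The hydrogen is described by two bonds: N7-H7 has made 27% of its change in bond order, and C9-H7 has made 26% of its change in bond order. Setting these side by side, at the transition state of channel 2, C4-N8 is further along than C9-H7, while at the transition state of channel 2, N7-H7 and C9-H7 are about equally far along. Over the three bonds, on average the three forming and breaking bonds stand at 42% of their change in bond order at the transition state of channel 2, and the transition state of channel 2 is central. As a measure of how evenly the changes are spread, the synchronicity at the transition state of channel 2, 0.63, is smaller than that at the transition state of channel 1, 0.80.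

How does the shared bond C4-N8 go along with the barrier in these two channels?

In this pair the lower barrier in electronic energy at B3LYP-D3/TZVP in the gas phase goes with the larger share of its change in bond order that C4-N8 has made at the transition state.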